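Which bonds change in this step, and what barrier do the two calculations give for it?

The drawing comes before anything else: `N#Cc1ccc([C:3]2=[CH:9][C@@H:8]([B:1]3OCCO3)[CH:7]=[CH:6]2)cc1>>N#Cc1ccc([C:3]2=[CH:6][C@H:7]([B:1]3OCCO3)[CH:8]=[CH:9]2)cc1`. On the left, the boron atom B1 sits on the ring carbon C8, which also bears one hydrogen. B1 carries two oxygen atoms, and a two-carbon chain links these oxygens to each other, so boron stands in a five-membered ring of its own. The neighbours of C8 in the carbon ring are C7 and C9, each bearing one hydrogen. C6, also bearing one hydrogen, is the next atom along from C7. C3 is joined to both C9 and C6, and it carries the aryl group, a benzene ring with a cyano group para to the bond to C3.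

As drawn, from left to right, this step is a [1,5]-sigmatropic shift of a boryl group around a cyclopentadiene ring.

The two sides of this step are mirror images of one molecule, which a drawing without stereo marks does not show: the step is degenerate.

The reactant has its two ring double bonds at C3-C9 and C7-C6, and C8 is the one ring carbon that has no double bond. In the step, the B1-C8 bond breaks and the B1-C7 bond forms, between boron and the neighbouring ring carbon. C7-C6 drops to a single bond, and so does C3-C9. C8-C9 rises to a double bond, and so does C6-C3. In the product, C7 bears B1 and one hydrogen, and C8 bears one hydrogen.

Electronic energies in the gas phase, barriers from the reactant at its lowest located minimum; both levels on geometries from B3LYP-D3(BJ)/def2-SVP. Between B3LYP/def2-SVP and B3LYP-D3(BJ)/def2-SVP this step's barrier moves by -0.6 kcal/mol: from 14.0 kcal/mol to 13.4 kcal/mol. In its class the 92 steps computed alike have a median move of +0.1 kcal/mol; eight of ten are found in the span from -0.9 kcal/mol to +0.8 kcal/mol: this step lies inside that span. A small median move, +0.1 kcal/mol: the allowance is what to mind; the class's median added to the barrier at B3LYP/def2-SVP estimates the barrier at B3LYP-D3(BJ)/def2-SVP for a next step computed alike, 1.0 kcal/mol being the allowance: among the steps counted the allowance covered eight of ten or more. Left as they are, this step's two barriers are 0.6 kcal/mol apart; the sum comes to 14.1 kcal/mol with the median, 0.7 kcal/mol away: within the allowance; for this one step adding the median widens the miss. The 92 steps counted do not include this step.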